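`CO[C:4]1=[CH:1][CH2:2][O:7][S@:3](=O)[CH2:5]1`

Let us start with the ring in which everything happens. The reacting atoms C1, C2, O7, S3, C5 and C4 form a ring of six atoms, and in the reactant `CO[C:4]1=[CH:1][CH2:2][O:7][S@:3](=O)[CH2:5]1` that ring is the molecule's own six-membered ring. We walk round it: C4 carries the methoxy group and is doubly bonded to C1, C1 is joined to the methylene C2, C2 to the ring oxygen O7, O7 to sulfur S3, S3 to the methylene C5, and C5 closes the loop at C4. S3 also holds an oxygen outside the ring.

On the product side we draw `CO[C:4]([CH:1]=[CH2:2])=[CH2:5]` and `O=[S:3]=[O:7]`. Comparing the drawings, C5-S3 breaks and C2-O7 breaks. C5-C4 rises to a double bond, and C1-C2 rises to a double bond. O7-S3 rises to a double bond, while C4-C1 drops to a single bond. So the ring opens at two places and sulfur dioxide leaves a methoxy-substituted diene. The transition state has the shape labelled endo.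

What do we want to know? Where on the path does the transition state lie? How high is it? Do the two breaking bonds go in one stage or in two, and how do they stand against each other at the top?

We fix our conventions before we walk: bond orders are Wiberg bond orders in the IAO basis, and unless something else is named, an energy here is an electronic energy at B3LYP-D3(BJ)/def2-SVP in the gas phase, and a barrier is counted from the minimum at the reactant end of the path.

Now we set out from the reactant end and keep our eyes on the two bonds that hold S3 and O7 to carbon. Computed along the path, at 25% of the stretch of the path in which the bonds change the electronic energy at B3LYP-D3(BJ)/def2-SVP in the gas phase is 10.6 kcal/mol above the minimum at the reactant end of the path, with C5-S3 at 2.06 Å (bond order 0.61), C2-O7 at 1.81 Å (0.58).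

Next we ask for the top itself. In the calculation, the transition state lies at 37% of the stretch of the path in which the bonds change. Its height comes out as a barrier in electronic energy above the minimum at the reactant end of the path at B3LYP-D3(BJ)/def2-SVP in the gas phase that comes to 11.9 kcal/mol, and right beside it we write a barrier in electronic energy above the minimum at the reactant end of the path at ωB97M-V/def2-TZVP//B3LYP-D3(BJ)/def2-SVP in the gas phase that comes to 14.6 kcal/mol. As to its character, judged by how far the bond changes have come, the transition state is central.

Which of the two cleavages has come further there? The bond orders say that at the transition state, C2-O7 is further along than C5-S3. For each bond we can also mark a midpoint: C2-O7 is half changed at 33% of the stretch of the path in which the bonds change, and C5-S3 is half changed at 45% of that stretch. On the question of stages, the path runs in one stage.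

What remains is the far side of the hill. There we look at what still ties the departing sulfur dioxide to the two methylene carbons, C5 on the sulfur side and C2 on the oxygen side. On the way to the products, at 76% of the stretch of the path in which the bonds change the electronic energy at B3LYP-D3(BJ)/def2-SVP in the gas phase is 5.1 kcal/mol above the minimum at the reactant end of the path, with C5-S3 at 2.42 Å (bond order 0.24), C2-O7 at 2.43 Å (0.09).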